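What could the forecaster see? The drawn structures, the bonds that change and the question asked; it saw no computed number and no geometry of any transition state. Everything it offered therefore has to be tested against what comes later. The step as drawn is `CO[c:5]1[cH:3][cH:2]o[cH:1]1.Clc1ccc(C[CH:7]=[O:4])cc1>>CO[C:5]1=[CH:3][C@@H:2]2O[C@H:1]1[O:4][C@H:7]2Cc1ccc(Cl)cc1`. As drawn, from left to right, this step is a hetero-Diels-Alder reaction of a diene with a heterodienophile. Partner A is `CO[c:5]1[cH:3][cH:2]o[cH:1]1`, which bears C1, C2, C3 and C5, and partner B is `[O:4]=[CH:7]Cc1ccc(Cl)cc1`, which bears O4 and C7.

Start with what the drawing itself settles. In partner A the five-membered ring holds one oxygen, which is bonded to C1 and C2. C3 lies next to C2, and C5, which bears the methoxy group, lies next to C1. In partner B, C7 is the carbonyl carbon, double-bonded to O4, and it carries a methylene group joined to the chlorophenyl ring. Two bonds form, C2-C7 and C1-O4. The product keeps the ring oxygen as a bridge between C1 and C2, and a new six-membered ring runs through C1, O4, C7, C2, C3 and C5. In that product C3-C5 is drawn double and C7-O4 single.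

What could be guessed from this much? The forecaster reasoned that the addition would spend the stabilization of the ring in partner A. It judged the aldehyde of partner B to be a weak partner, and it expected the carbonyl pi bond to resist being given up. The forecaster concluded that these three costs would fix the height of the barrier. The forecaster expected C1-O4 to be the longer forming bond at the transition state, because the electrophilic character should sit on C7. The forecaster weighed the two forming bonds against each other; it concluded that the transition state would be central overall.

Testing this takes a height, two lengths and a measure of how far the bonds have come. Take the height, and ask first what it is built from. Unless something else is named, an energy here is an electronic energy at ωB97M-V/def2-TZVP on geometries from B3LYP-D3(BJ)/def2-SVP in the gas phase and a barrier is counted from the separated molecules. What do the partners pay, and what do they get back? The 29.1 kcal/mol of electronic energy to distort partner A, the 21.9 kcal/mol of electronic energy to distort partner B and the electronic interaction energy of -29.6 kcal/mol between them add up to the barrier of 21.4 kcal/mol in electronic energy above the separated molecules at B3LYP-D3(BJ)/def2-SVP in the gas phase. Which partner pays the dearer price? The electronic distortion energy of partner B at B3LYP-D3(BJ)/def2-SVP in the gas phase, 21.9 kcal/mol, is smaller than that of partner A, 29.1 kcal/mol. And what separates the two ends of the step? Between them the calculation places a -5.8 kcal/mol reaction energy between the separate, relaxed molecules of the two sides, in electronic energy at ωB97M-V/def2-TZVP//B3LYP-D3(BJ)/def2-SVP in the gas phase. For the height itself, the decisive figure is a 23.5 kcal/mol barrier above the separated molecules, in electronic energy at ωB97M-V/def2-TZVP//B3LYP-D3(BJ)/def2-SVP in the gas phase. The blind forecast of 27.0 kcal/mol for the barrier in electronic energy above the separated molecules at ωB97M-V/def2-TZVP//B3LYP-D3(BJ)/def2-SVP in the gas phase proved 3.5 kcal/mol too high.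

Now the lengths, starting from the carbon-carbon bond. The path ends with C2-C7 at 1.57 Å at the product end of the path, and the optimised structure of the saddle region has C2-C7 at 1.85 Å at the transition state. The forecast of 2.05 Å for C2-C7 proved 0.20 Å too long. What of the carbon-oxygen bond? The path ends with C1-O4 at 1.44 Å at the product end of the path, and the computed geometry has C1-O4 at 2.05 Å at the transition state. The forecast of 2.45 Å for C1-O4 proved 0.40 Å too long.

Which pair of frontier orbitals lies closer in energy? The gap from the HOMO of partner B to the LUMO of partner A at B3LYP-D3(BJ)/def2-SVP, 7.1 eV, is larger than the gap from the HOMO of partner A to the LUMO of partner B at B3LYP-D3(BJ)/def2-SVP, 4.7 eV. Has charge crossed between the partners by the top of the climb? Charges are IAO charges and bond orders are Wiberg bond orders in the IAO basis, at B3LYP-D3(BJ)/def2-SVP. Across the pair, partner A has given up 0.31 e of charge at the transition state, and partner B has taken up 0.31 e of charge at the transition state. Which atoms show it? C1 carries -0.09 e on C1 at the reactant end of the path and 0.12 e on C1 at the transition state. O4 carries -0.39 e on O4 at the reactant end of the path and -0.50 e on O4 at the transition state. C7 carries 0.27 e on C7 at the reactant end of the path and 0.13 e on C7 at the transition state.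

Does the path pause anywhere on the way? The path runs in one stage. How far, then, have the bonds come? The bond order of C2-C7 at the transition state, 0.61, is larger than that of C1-O4, 0.36. Inside the ring of partner A, the transition state shows a C3-C5 bond order of 1.51 at the transition state, a C2-C3 bond order of 1.19 and a C5-C1 bond order of 1.19. The carbonyl of partner B has a C7-O4 bond order of 1.34. Counted along the path, C2-C7 has made 64% of its change in bond order, and C1-O4 has made 39% of its change in bond order. The two forming bonds have made 52% of their change in bond order on average. The blind forecast that the transition state would be central holds: the saddle point is central.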